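The bonds to be made and broken are read from the labelled atoms of the reaction `C[C:7](Cl)=[C:1]=O.CC(C(C)C)=[C:6]=[O:5]>>C/C(C(C)C)=[C:6]1/[C@@:7](C)(Cl)[C:1](=O)[O:5]1`. The step drawn here, read from left to right, is a [2+2] cycloaddition of two ketenes to a 4-alkylidene beta-lactone (the diketene type). Two bonds form, C7-C6 and C1-O5, and two double bonds each drop to a single bond, C7-C1 and C6-O5. One ketene, `C[C:7](Cl)=[C:1]=O`, carries a methyl group and a chlorine atom on its terminal carbon C7. That carbon is doubly bonded to the central carbon C1, which also holds a double bond to an unlabelled oxygen. The other ketene, `CC(C(C)C)=[C:6]=[O:5]`, carries a methyl group and an isopropyl group on its unlabelled terminal carbon. That carbon is doubly bonded to the central carbon C6, which also holds a double bond to O5. Each ketene gives up one of its two double bonds: the carbon-carbon double bond C7-C1 in the chlorinated partner and the carbon-oxygen double bond C6-O5 in the isopropyl partner. The remaining double bond of each partner stays in place. The product, `C/C(C(C)C)=[C:6]1/[C@@:7](C)(Cl)[C:1](=O)[O:5]1`, contains a new four-membered ring made of C1, C7, C6 and O5. In it, C7 is a stereocentre bearing the methyl group, the chlorine atom, C1 and C6. C1 bears the ring oxygen O5 and remains a carbonyl carbon. C6 bears O5 and an exocyclic double bond to the carbon with the methyl and isopropyl groups. The geometries come from B3LYP-D3(BJ)/def2-SVP; the barriers, electronic energies in the gas phase, count from the separated molecules. Between B3LYP/def2-SVP and B3LYP-D3(BJ)/def2-SVP this step's barrier moves by -8.1 kcal/mol: from 26.4 kcal/mol to 18.3 kcal/mol. That move has a median of -6.1 kcal/mol in its class (266 steps computed alike) and runs from -7.6 kcal/mol to -4.8 kcal/mol in eight of ten: this step lies under the lower end of that span. Add the class's median to a barrier at B3LYP/def2-SVP: in eight of ten or more of these steps the sum lay within 1.5 kcal/mol of the barrier at B3LYP-D3(BJ)/def2-SVP; on a next step of the class allow for as much. Held against this step: the sum, 20.3 kcal/mol, lies 2.0 kcal/mol from the barrier at B3LYP-D3(BJ)/def2-SVP, 18.3 kcal/mol: outside the allowance.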